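`COC(=O)c1ccc([CH2:4][CH2:1][S@:6](C)=[O:7])cc1>>COC(=O)c1ccc([CH:4]=[CH2:1])cc1.C[S:6][OH:7]`

`C[S@@:6](=[O:7])[CH2:1][CH2:4]C=O>>C[S:6][OH:7].O=C[CH:4]=[CH2:1]`

The two reactions drawn here belong to one class: read from left to right, each is a sulfoxide syn elimination.

The single change between the two structures is the group on C4: the 4-(methoxycarbonyl)phenyl member carries a benzene ring there, with a methyl ester at the para position of that ring, and the formyl member carries an aldehyde group there. Each molecule is a sulfoxide: sulfur S6 bears a methyl group and the oxygen O7, and it is joined to the methylene carbon C1, which is joined to C4. The 4-(methoxycarbonyl)phenyl member is thus a methyl benzoate with a sulfoxide-bearing ethyl arm, and the formyl member is a three-carbon aldehyde with the sulfoxide on its end carbon.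

The same bonds change in both reactions. O7 takes the hydrogen H4 from C4: H4-O7 forms and H4-C4 breaks. C1-S6 breaks in the same step, C4-C1 rises to a double bond, and S6-O7 drops to a single bond. The changed group sits directly on C4, a reacting atom. In the formyl member the carbonyl carbon is bonded to C4; in the 4-(methoxycarbonyl)phenyl member a ring carbon is bonded to C4, and the ester stands across the ring from that carbon.

The 4-(methoxycarbonyl)phenyl member gives a styrene with the ester para to its vinyl group, and the formyl member gives propenal. Each also gives methanesulfenic acid, in which S6 keeps its methyl group and O7 now carries the former H4.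

Each structure is the one optimised at B3LYP-D3(BJ)/def2-SVP, whatever the level of its energy; every barrier below is an electronic energy in the gas phase; which barrier is the lower is said only for gaps over 1.0 kcal/mol; the two barriers have the same kind of zero: the reactant at its lowest located minimum.

At M06-2X/def2-TZVP, the 4-(methoxycarbonyl)phenyl member has a barrier of 32.0 kcal/mol and the formyl member one of 20.4 kcal/mol: the formyl member has the lower barrier, by 11.6 kcal/mol.

The barriers at ωB97M-V/def2-TZVP are 33.8 kcal/mol for the 4-(methoxycarbonyl)phenyl member and 22.2 kcal/mol for the formyl member, a gap of 11.6 kcal/mol with the formyl member as the lower.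

The 4-(methoxycarbonyl)phenyl member's barrier moves by +1.8 kcal/mol from M06-2X/def2-TZVP to ωB97M-V/def2-TZVP, the formyl member's by +1.8 kcal/mol; the gap, the formyl member's barrier less the 4-(methoxycarbonyl)phenyl member's, stays at -11.6 kcal/mol: unchanged to the tenth.

Among 72 counted pairs that 66 reactions of the class form, a gap moves by 0.1 kcal/mol in the median where a barrier moves by 1.7 kcal/mol (sizes alone), and by 0.4 kcal/mol or less in eight pairs of ten; the order that is called at M06-2X/def2-TZVP, in 55 pairs, stands at ωB97M-V/def2-TZVP in 55, is turned round in none and is too close to call in none; the count takes in this pair too.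

When a further pair of the class is taken up, take the gap at M06-2X/def2-TZVP as the estimate of the gap at ωB97M-V/def2-TZVP, usually to within 0.4 kcal/mol; a single barrier is another matter: its median move, 1.7 kcal/mol, is at least twice the gap's, 0.1 kcal/mol; none of these numbers says how accurate either level is.

Worked on this pair: a move of 0.0 kcal/mol, within the allowance of 0.4 kcal/mol; and the order stands: the lower barrier is the formyl member's at M06-2X/def2-TZVP and at ωB97M-V/def2-TZVP.

How often such an estimate holds was counted on some computed cases of the class; for further cases it may hold less often.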